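Student: If somebody sees only the drawn structures of this step, how close can a guess at its barrier and its transition state come?

Let us begin with what the forecaster could see, and what not. It had the two drawn molecules and the product, the list of bonds that change, the method and the medium. It had no energy, no length and no bond order from the calculation. To fix names, partner A is `[CH2:3]=[C:2](N)[CH2:6]C`, which bears C2, C3, C6 and H6, and partner B is `[CH2:1]=[NH:4]`, which bears C1 and N4. The product is `C/C=C(/N)CCN`.

Read the drawing before anything else. In partner A, C2 carries the amino group, is doubly bonded to the methylene carbon C3, and is singly bonded to C6, which bears H6 and a methyl group. Partner B is a carbon-nitrogen double bond with nothing but hydrogens on it. C3-C1 forms. C6-H6 breaks, and N4-H6 forms, so the hydrogen ends up on nitrogen. C3-C2 drops to a single bond, C2-C6 rises to a double bond, and C1-N4 drops to a single bond. The reacting atoms C1, C3, C2, C6, H6 and N4 close a ring of six atoms at the transition state.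

Now the forecast. The forecaster reasoned that the amino group on C2 pushes electron density onto C3. It thought that C1 is made positive by the nitrogen next to it. The forecaster expected a hydrogen shift of this kind to be costly between plain partners, but it reasoned that the polar pairing should bring the cost down. The forecaster assumed a stabilising contact between the two partners in the complex from which the barrier is counted. The polar pull should also, in the forecaster's view, shorten the forming carbon-carbon distance at the saddle point. The new bond from nitrogen to H6 was expected to be still stretched there. The forecaster judged that the geometry would lie roughly midway between the two ends, and it guessed a central transition state.

With that set down, we can go through what the calculation holds, starting with geometry. The optimised saddle point has C3-C1 measuring 2.01 Å at the transition state, against C3-C1 measuring 1.55 Å at the product end of the path. On this distance, the blind forecast of 2.15 Å for C3-C1 at the transition state came out 0.14 Å too long, which counts as a hit.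

The hydrogen comes next. At the start there is C6-H6 measuring 1.11 Å at the reactant end of the path, and the saddle point shows C6-H6 measuring 1.31 Å at the transition state. On the nitrogen side the same structure has N4-H6 measuring 1.42 Å, while the finished amine has N4-H6 measuring 1.02 Å at the product end of the path. The blind forecast of 1.40 Å for N4-H6 at the transition state came out 0.02 Å too short, which counts as a hit.

The motion across the saddle point belongs to a single imaginary frequency of 1106i cm-1. Within that mode, N4-H6 makes up 53% of the stretching of the three forming and breaking bonds in the imaginary mode, C6-H6 makes up 45% of the stretching of the three forming and breaking bonds in the imaginary mode, and C3-C1 makes up 2% of the stretching of the three forming and breaking bonds in the imaginary mode.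

How high is the climb? A convention is needed here: what follows is electronic energy at ωB97M-V/def2-TZVP on geometries from B3LYP-D3(BJ)/def2-SVP in the gas phase wherever nothing else is named, with each barrier counted from the complex of the two partners. The step has a reaction energy in electronic energy between the minima at the two ends of the path at ωB97M-V/def2-TZVP//B3LYP-D3(BJ)/def2-SVP in the gas phase that comes to -16.6 kcal/mol. Getting over the saddle point takes a barrier of 31.9 kcal/mol in electronic energy above the complex of the two partners at ωB97M-V/def2-TZVP//B3LYP-D3(BJ)/def2-SVP in the gas phase. As to the height, the blind forecast of 22.0 kcal/mol for the barrier in electronic energy above the complex of the two partners at ωB97M-V/def2-TZVP//B3LYP-D3(BJ)/def2-SVP in the gas phase came out 9.9 kcal/mol too low.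

What remains is where on the way from reactants to product the saddle point lies, and lengths alone do not answer that. A word on terms: by bond order is meant the Wiberg bond order in the IAO basis, by charge the IAO charge, at B3LYP-D3(BJ)/def2-SVP. Bond by bond, C3-C1 has made 54% of its change in bond order at the transition state, N4-H6 has made 41% of its change in bond order, and C6-H6 has made 45% of its change in bond order. Over the set, the three forming and breaking bonds have made 46% of their change in bond order on average. The bonds that only change their order show a bond order of 1.32 for C3-C2, a bond order of 1.23 for C2-C6 and a bond order of 1.44 for C1-N4. The calculation also yields a synchronicity of 0.92 at the transition state, and along the path the bonds change in one stage. For the position of the saddle point, the blind forecast that the transition state would be central holds: this is a central transition state.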